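Exam question: for the step `CC(=O)[CH:3]=[N+:8]=[N-:7].C[C:2](C)=[CH:6]C(=O)C(F)(F)F>>CC(=O)[C@@H:3]1[N:8]=[N:7][C@H:6](C(=O)C(F)(F)F)[C:2]1(C)C`, how high is the barrier, and how far does that number differ from level to level on the same saddle point?

C3 of the diazo compound carries one hydrogen and an acetyl group, and a double bond joins it to N8, which is bonded in turn to the terminal N7. In the alkene, C2 carries two methyl groups, and C6 carries one hydrogen and a trifluoroacetyl group. As drawn, from left to right, this step is a 1,3-dipolar cycloaddition of a diazo compound to an alkene. C3-C2 and N7-C6 are the two new bonds, while C3-N8 drops to a single bond and C2-C6 drops to a single bond. The product holds a five-membered ring of C3, N8, N7, C6 and C2, with both methyl groups still on C2.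

At the saddle point the reacting atoms form a ring of five atoms. That saddle point and the minima on both sides were optimised at B3LYP-D3(BJ)/def2-SVP, and every other level is a single point on those geometries. How high is the barrier at each level? What reaction energy goes with it? How far does each single point stand from the level of the geometries?

Energies are given in electronic energy at B3LYP-D3(BJ)/def2-SVP in the gas phase and a barrier is counted from the separated molecules, unless something else is named. The optimised saddle point has a barrier that comes to 11.6 kcal/mol above the separated molecules, in electronic energy at B3LYP-D3(BJ)/def2-SVP in the gas phase. A single point with the same basis set yields a barrier that comes to 22.6 kcal/mol above the separated molecules, in electronic energy at B3LYP/def2-SVP//B3LYP-D3(BJ)/def2-SVP in the gas phase. A single point with another functional and another basis set arrives at a barrier that comes to 15.9 kcal/mol above the separated molecules, in electronic energy at ωB97M-V/def2-TZVP//B3LYP-D3(BJ)/def2-SVP in the gas phase.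

Now the two ends of the step. The optimised minima give a reaction energy of -15.9 kcal/mol between the separate, relaxed molecules of the two sides, in electronic energy at B3LYP-D3(BJ)/def2-SVP in the gas phase. The first single point on them yields a reaction energy of -5.2 kcal/mol between the separate, relaxed molecules of the two sides, in electronic energy at B3LYP/def2-SVP//B3LYP-D3(BJ)/def2-SVP in the gas phase. The second one arrives at a reaction energy of -22.3 kcal/mol between the separate, relaxed molecules of the two sides, in electronic energy at ωB97M-V/def2-TZVP//B3LYP-D3(BJ)/def2-SVP in the gas phase.

Last come the barriers side by side, each single point against the level of the geometries. From B3LYP-D3(BJ)/def2-SVP to B3LYP/def2-SVP//B3LYP-D3(BJ)/def2-SVP the barrier, counted from the separated molecules, rises by 11.0 kcal/mol; both barriers are in electronic energy in the gas phase. In the second comparison, from B3LYP-D3(BJ)/def2-SVP to ωB97M-V/def2-TZVP//B3LYP-D3(BJ)/def2-SVP the barrier, counted from the separated molecules, rises by 4.3 kcal/mol; both barriers are in electronic energy in the gas phase.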